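`CCC[C@:6](C)([C:9](=[O:2])[O-:4])[N+:7](=[O:8])[O-:5]`

Four groups sit on C6: a propyl chain, a methyl group, a carboxylate whose carbon is C9, and a nitro group whose nitrogen is N7. C6 carries no hydrogen. In the carboxylate as drawn, O2 is doubly bonded to C9 and O4 bears the negative charge; in the nitro group, N7 bears a positive charge, O8 is doubly bonded to it and O5 bears a negative charge. The reaction as drawn is `CCC[C@:6](C)([C:9](=[O:2])[O-:4])[N+:7](=[O:8])[O-:5]>>CCC/[C:6](C)=[N+:7](/[O-:8])[O-:5].[C:9](=[O:2])=[O:4]`. The step drawn here, read from left to right, is a loss of carbon dioxide from a nitroacetate anion. The drawing shows that C9-C6 breaks, and C9 leaves with O2 and O4 as a neutral molecule. O4-C9 rises to a double bond. C6-N7 rises to a double bond, and N7-O8 drops to a single bond. The organic fragment keeps the net charge of minus one, now drawn on O8 and O5 beside the positive N7.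

From the structures one would expect the electron pair of the breaking bond to stay on C6 and to move toward the nitro group. The forecaster reasoned that the nitro group would be an excellent acceptor for that pair. The forecaster judged that the medium would stabilise the developing charge on the nitro oxygens about as well as the charge of the starting carboxylate. The forecaster expected both features to ease the barrier. It reasoned that the lost carbon-carbon bond would cost real energy and that the anion left behind should be less well solvated than a compact carboxylate. The forecaster expected the products to lie below the reactant in electronic energy because carbon dioxide should be very stable and the remaining anion should spread its charge over two oxygens.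

For the energies that come next, here the level is ωB97M-V/def2-TZVP//B3LYP-D3(BJ)/ma-def2-SVP (with p functions on hydrogen) in a conductor-like polarizable continuum model of water, energies are told in electronic energy and a barrier is measured from the reactant at its lowest located minimum, save where something else is named; the geometries were optimised in that medium too. The calculated saddle point presents a barrier of 19.6 kcal/mol in electronic energy above the reactant at its lowest located minimum at ωB97M-V/def2-TZVP//B3LYP-D3(BJ)/ma-def2-SVP (with p functions on hydrogen) in a conductor-like polarizable continuum model of water. The blind forecast of 22.0 kcal/mol for the barrier in electronic energy above the reactant at its lowest located minimum at ωB97M-V/def2-TZVP//B3LYP-D3(BJ)/ma-def2-SVP (with p functions on hydrogen) in a conductor-like polarizable continuum model of water turned out 2.4 kcal/mol too high.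

The same saddle point can be quoted in further kinds of energy, each a correct number. Zero-point energy is the vibrational energy that a molecule keeps even in its lowest quantum state. With that term included, the step shows a barrier of 17.6 kcal/mol in electronic energy with zero-point energy above the reactant at its lowest located minimum at ωB97M-V/def2-TZVP//B3LYP-D3(BJ)/ma-def2-SVP (with p functions on hydrogen) in a conductor-like polarizable continuum model of water. Enthalpy comes next, with a barrier of 17.9 kcal/mol in enthalpy above the reactant at its lowest located minimum at ωB97M-V/def2-TZVP//B3LYP-D3(BJ)/ma-def2-SVP (with p functions on hydrogen) in a conductor-like polarizable continuum model of water. The free energy brings a barrier of 16.8 kcal/mol in free energy (harmonic, 1 atm) above the reactant at its lowest located minimum at ωB97M-V/def2-TZVP//B3LYP-D3(BJ)/ma-def2-SVP (with p functions on hydrogen) in a conductor-like polarizable continuum model of water. A separate treatment of the low modes yields a barrier of 17.0 kcal/mol in free energy (low modes after Grimme, 1 atm) above the reactant at its lowest located minimum at ωB97M-V/def2-TZVP//B3LYP-D3(BJ)/ma-def2-SVP (with p functions on hydrogen) in a conductor-like polarizable continuum model of water. The standard state enters last, with a barrier of 16.8 kcal/mol in free energy (harmonic, 1 M) above the reactant at its lowest located minimum at ωB97M-V/def2-TZVP//B3LYP-D3(BJ)/ma-def2-SVP (with p functions on hydrogen) in a conductor-like polarizable continuum model of water and, for the low-mode treatment, a barrier of 17.0 kcal/mol in free energy (low modes after Grimme, 1 M) above the reactant at its lowest located minimum at ωB97M-V/def2-TZVP//B3LYP-D3(BJ)/ma-def2-SVP (with p functions on hydrogen) in a conductor-like polarizable continuum model of water.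

The structures can also stay fixed while the electronic method changes. On the geometries optimised at B3LYP-D3(BJ)/ma-def2-SVP (with p functions on hydrogen), the saddle point's and those of the minima on both sides, the barrier in electronic energy above the reactant at its lowest located minimum in a conductor-like polarizable continuum model of water comes to 15.1 kcal/mol at B3LYP-D3(BJ)/ma-def2-SVP (with p functions on hydrogen), 13.0 kcal/mol at B3LYP-D3(BJ)/def2-TZVP, 17.9 kcal/mol at M06-2X/def2-TZVP, 16.6 kcal/mol at PBE0-D3(BJ)/def2-TZVP and 19.6 kcal/mol at ωB97M-V/def2-TZVP.

Where the step leads is the remaining question. The path closes with a reaction energy that comes to 12.8 kcal/mol in electronic energy between the minima at the two ends of the path at ωB97M-V/def2-TZVP//B3LYP-D3(BJ)/ma-def2-SVP (with p functions on hydrogen) in a conductor-like polarizable continuum model of water. The same path also carries a reaction energy that comes to 10.4 kcal/mol in electronic energy between the minima at the two ends of the path at B3LYP-D3(BJ)/ma-def2-SVP (with p functions on hydrogen) in a conductor-like polarizable continuum model of water. The two sides also have a reaction energy that comes to 15.9 kcal/mol in electronic energy between the separate, relaxed molecules of the two sides at ωB97M-V/def2-TZVP//B3LYP-D3(BJ)/ma-def2-SVP (with p functions on hydrogen) in a conductor-like polarizable continuum model of water. The blind forecast of -9.0 kcal/mol for the reaction energy in electronic energy between the separate, relaxed molecules of the two sides at ωB97M-V/def2-TZVP//B3LYP-D3(BJ)/ma-def2-SVP (with p functions on hydrogen) in a conductor-like polarizable continuum model of water turned out 24.9 kcal/mol too low.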